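As drawn, `c1ccc([CH:8]=[N+:3]=[N-:9])cc1.CC[C:7]#[CH:6]>>CC[C:7]1=[CH:6][N:9]=[N:3][C@H:8]1c1ccccc1` puts a phenyl group and one hydrogen on C8, which is double-bonded to N3. N3 bears a formal positive charge and is joined in turn to N9, the end atom, which bears a formal negative charge. In the other molecule, C7 carries an ethyl group and C6 carries one hydrogen, and these two carbons share a triple bond. On the right of the drawing, C8-C7 and N9-C6 are new bonds, and they close a ring of five atoms: C8, C7, C6, N9 and N3. C8-N3 drops to a single bond, and C7-C6 is drawn as a double bond. The phenyl group stays on C8, the ethyl group on C7 and the hydrogen on C6, while N3 and N9 carry no formal charge in the product.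

The step drawn here, read from left to right, is a 1,3-dipolar cycloaddition of a diazo compound to an alkyne.

The drawn structures leave the energies open. How high is the saddle point above the two separated molecules, and how far does that number differ from level to level? What is the reaction energy at each level? In the calculation, the reacting atoms form a ring of five atoms at the saddle point. The saddle point and the minima on both sides were optimised at B3LYP-D3(BJ)/def2-SVP in the gas phase, and each other level named below is a single point on those geometries. Unless something else is named, barriers are counted from the separated molecules and given in electronic energy, in the gas phase, at B3LYP-D3(BJ)/def2-SVP.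

Taking the levels one by one, from B3LYP-D3(BJ)/def2-SVP to B3LYP/6-31G(d)//B3LYP-D3(BJ)/def2-SVP the barrier, counted from the separated molecules, rises by 5.8 kcal/mol; both barriers are in electronic energy in the gas phase. Next in line, from B3LYP-D3(BJ)/def2-SVP to B3LYP-D3(BJ)/def2-TZVP//B3LYP-D3(BJ)/def2-SVP the barrier, counted from the separated molecules, rises by 2.4 kcal/mol; both barriers are in electronic energy in the gas phase. For the remaining level, from B3LYP-D3(BJ)/def2-SVP to ωB97M-V/def2-TZVP//B3LYP-D3(BJ)/def2-SVP the barrier, counted from the separated molecules, rises by 3.5 kcal/mol; both barriers are in electronic energy in the gas phase.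

As for the barriers themselves, the barrier in electronic energy above the separated molecules in the gas phase, always with the saddle point and the minima on both sides as optimised at B3LYP-D3(BJ)/def2-SVP, comes to 13.6 kcal/mol at B3LYP-D3(BJ)/def2-SVP, 19.4 kcal/mol at B3LYP/6-31G(d), 16.0 kcal/mol at B3LYP-D3(BJ)/def2-TZVP and 17.1 kcal/mol at ωB97M-V/def2-TZVP.

Now the reaction energies. For the whole step, the calculation arrives at a reaction energy of -49.3 kcal/mol at B3LYP-D3(BJ)/def2-SVP in the gas phase, in electronic energy, between the separate, relaxed molecules of the two sides. The next entry is a reaction energy of -46.2 kcal/mol at B3LYP/6-31G(d)//B3LYP-D3(BJ)/def2-SVP in the gas phase, in electronic energy, between the separate, relaxed molecules of the two sides. Then comes a reaction energy of -44.5 kcal/mol at B3LYP-D3(BJ)/def2-TZVP//B3LYP-D3(BJ)/def2-SVP in the gas phase, in electronic energy, between the separate, relaxed molecules of the two sides. The remaining single point yields a reaction energy of -53.0 kcal/mol at ωB97M-V/def2-TZVP//B3LYP-D3(BJ)/def2-SVP in the gas phase, in electronic energy, between the separate, relaxed molecules of the two sides.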